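Here is the step on our board: `CC(C)c1cc[n:8]cc1.C[CH2:2][Cl:7]>>CC(C)c1cc[n+:8]([CH2:2]C)cc1.[Cl-:7]`. Look at the nitrogen N8. It stands in the ring with two ring carbons as neighbours, and it carries no group of its own. The isopropyl group sits on the ring carbon para to N8. In the other partner, C2 is a methylene carbon that holds a methyl group and Cl7. Reading from left to right, N8-C2 forms and C2-Cl7 breaks. N8 starts neutral and ends with a formal positive charge, and Cl7 ends as a chloride anion. The step drawn here, read from left to right, is a Menshutkin-type alkylation of an azine at nitrogen by an alkyl halide.

We have three questions for this one saddle point. How high is its barrier? In which kind of energy do we quote it? From which starting point do we count?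

Before we write any number, we fix our convention: energies are given in electronic energy at ωB97M-V/def2-TZVP//B3LYP-D3(BJ)/ma-def2-SVP (with p functions on hydrogen) in a conductor-like polarizable continuum model of acetonitrile, unless something else is named, and a barrier is counted from the separated molecules; the geometries were optimised in that medium too. We begin with the bare electronic energy, where the calculation gives a barrier in electronic energy above the separated molecules at ωB97M-V/def2-TZVP//B3LYP-D3(BJ)/ma-def2-SVP (with p functions on hydrogen) in a conductor-like polarizable continuum model of acetonitrile that comes to 19.9 kcal/mol. The same saddle point now gets a new entry for each kind of energy, and we take them in turn. With zero-point energy included, we write a barrier in electronic energy with zero-point energy above the separated molecules at ωB97M-V/def2-TZVP//B3LYP-D3(BJ)/ma-def2-SVP (with p functions on hydrogen) in a conductor-like polarizable continuum model of acetonitrile that comes to 19.9 kcal/mol.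

The enthalpy of activation is the difference in enthalpy between the saddle point and its starting point at constant pressure. For the enthalpy, our entry is a barrier in enthalpy above the separated molecules at ωB97M-V/def2-TZVP//B3LYP-D3(BJ)/ma-def2-SVP (with p functions on hydrogen) in a conductor-like polarizable continuum model of acetonitrile that comes to 20.3 kcal/mol. Free energy comes next, and here we have a barrier in free energy (harmonic, 1 atm) above the separated molecules at ωB97M-V/def2-TZVP//B3LYP-D3(BJ)/ma-def2-SVP (with p functions on hydrogen) in a conductor-like polarizable continuum model of acetonitrile that comes to 30.0 kcal/mol. Now the low modes: in the treatment after Grimme, we write a barrier in free energy (low modes after Grimme, 1 atm) above the separated molecules at ωB97M-V/def2-TZVP//B3LYP-D3(BJ)/ma-def2-SVP (with p functions on hydrogen) in a conductor-like polarizable continuum model of acetonitrile that comes to 31.5 kcal/mol. The standard state is the last setting we vary. In the harmonic treatment, the entry becomes a barrier in free energy (harmonic, 1 M) above the separated molecules at ωB97M-V/def2-TZVP//B3LYP-D3(BJ)/ma-def2-SVP (with p functions on hydrogen) in a conductor-like polarizable continuum model of acetonitrile that comes to 28.1 kcal/mol. With the low modes after Grimme, we have a barrier in free energy (low modes after Grimme, 1 M) above the separated molecules at ωB97M-V/def2-TZVP//B3LYP-D3(BJ)/ma-def2-SVP (with p functions on hydrogen) in a conductor-like polarizable continuum model of acetonitrile that comes to 29.6 kcal/mol.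

Now the starting point of the count. The two partners also form a complex at the reactant end of the path, and that minimum is a zero of its own. Taking that complex as zero, we write a barrier in electronic energy above the complex of the two partners at ωB97M-V/def2-TZVP//B3LYP-D3(BJ)/ma-def2-SVP (with p functions on hydrogen) in a conductor-like polarizable continuum model of acetonitrile that comes to 23.2 kcal/mol. In free energy, the same complex brings a barrier in free energy (harmonic, 1 atm) above the complex of the two partners at ωB97M-V/def2-TZVP//B3LYP-D3(BJ)/ma-def2-SVP (with p functions on hydrogen) in a conductor-like polarizable continuum model of acetonitrile that comes to 24.9 kcal/mol. How far apart do the two zeros lie? Counted from the complex of the two partners the barrier in electronic energy at B3LYP-D3(BJ)/ma-def2-SVP (with p functions on hydrogen) in a conductor-like polarizable continuum model of acetonitrile is 4.2 kcal/mol higher than counted from the separated molecules. One caution: in a basis of this size each partner borrows the other's basis functions once the two are close, which lowers the complex and the transition state by a few kcal/mol against the separated molecules (basis-set superposition).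

Where does the step lead? The calculation finds a -22.4 kcal/mol reaction energy in electronic energy between the minima at the two ends of the path at B3LYP-D3(BJ)/ma-def2-SVP (with p functions on hydrogen) in a conductor-like polarizable continuum model of acetonitrile. We also note a -14.2 kcal/mol reaction energy in electronic energy between the minima at the two ends of the path at ωB97M-V/def2-TZVP//B3LYP-D3(BJ)/ma-def2-SVP (with p functions on hydrogen) in a conductor-like polarizable continuum model of acetonitrile.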